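`C[B:7](C)[CH2:9]/[CH:6]=[CH:4]/c1ccc([N+](=O)[O-])cc1`

We start with what the drawing gives us. Boron B7 carries two methyl groups and, as its third substituent, the methylene carbon C9. C9 is bonded to C6, and C6 is joined by a double bond to C4. C4 holds one hydrogen and a benzene ring, and that ring bears a nitro group para to C4. So on the left we have a three-carbon chain, C9, C6, C4, with boron on one end and the ring on the other.

Here is the step as drawn: `C[B:7](C)[CH2:9]/[CH:6]=[CH:4]/c1ccc([N+](=O)[O-])cc1>>C[B:7](C)[C@@H:4](c1ccc([N+](=O)[O-])cc1)[CH:6]=[CH2:9]`

As drawn, from left to right, this step is a 1,3-borotropic shift of an allylboron compound.

Comparing the two sides, we can read off what must change. B7-C4 forms and B7-C9 breaks. C9-C6 rises to a double bond, and C6-C4 drops to a single bond. On the right, C4 carries boron, the ring, its hydrogen and a vinyl group made up of C6 and C9. Four different groups on C4 give a stereocentre there. The two methyl groups on B7 and the nitro-bearing ring are drawn alike on both sides.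

Three things are open for us: where the atoms stand along the way, where the transition state lies, and how high it is. Let us fix our terms for what comes. Unless something else is named, an energy here is an electronic energy at B3LYP-D3(BJ)/def2-SVP in the gas phase, and a barrier is counted from the minimum at the reactant end of the path. In the same way, the bond orders are of Wiberg's kind, in the IAO basis and the charges are IAO charges. Along the path the bonds change in one stage.

Now we walk the path from the reactant end, keeping our eyes on B7, C4 and C9. Where do B7-C4 and B7-C9 stand near the start of the stretch in which they change? In the computed path, 2% into the stretch of the path in which the bonds change, the electronic energy at B3LYP-D3(BJ)/def2-SVP in the gas phase stands at 3.7 kcal/mol above the minimum at the reactant end of the path; B7-C4 is 2.73 Å long (bond order 0.10), B7-C9 is 1.60 Å long (0.92).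

What do B7-C4 and B7-C9 look like around the middle of that stretch? In the computed path, 51% into that stretch the energy stands at 12.3 kcal/mol; B7-C4 is 2.12 Å long (bond order 0.32), B7-C9 is 1.68 Å long (0.76).

At 51% of that stretch the path is not yet at its end: the energy there lies 6.5 kcal/mol above the minimum at the product end of the path. The step carries a 5.8 kcal/mol reaction energy in electronic energy between the minima at the two ends of the path at B3LYP-D3(BJ)/def2-SVP in the gas phase.

Where does the transition state lie? The transition state comes at 67% of the stretch of the path in which the bonds change, and judged by how far the bond changes have come, the transition state is central.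

How high does the path climb there? The climb comes out as a barrier in electronic energy above the minimum at the reactant end of the path at B3LYP-D3(BJ)/def2-SVP in the gas phase that comes to 16.0 kcal/mol. Beside it stands a barrier in electronic energy above the minimum at the reactant end of the path at ωB97M-V/def2-TZVP//B3LYP-D3(BJ)/def2-SVP in the gas phase that comes to 12.8 kcal/mol.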